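On seeing the two structures, the forecaster thought of a linear dipole with a sulfur terminus meeting an alkene that its aldehyde group would activate. The step as drawn is `Fc1ccccc1[C:5]#[N+:1][S-:3].C/[CH:6]=[CH:9]\C=O>>C[C@@H:6]1[S:3][N:1]=[C:5](c2ccccc2F)[C@@H:9]1C=O`. As drawn, from left to right, this step is a 1,3-dipolar cycloaddition of a nitrile sulfide to an alkene. Partner A is `Fc1ccccc1[C:5]#[N+:1][S-:3]`, which bears N1, S3 and C5, and partner B is `C/[CH:6]=[CH:9]\C=O`, which bears C6 and C9. Partner A carries a fluorinated benzene ring on C5, and its chain runs from C5 through N1 to S3 at the terminus. Partner B has a methyl group on C6 and an aldehyde group on C9, with the double bond C9-C6 between those two carbons. Two bonds form, C5-C9 and S3-C6. C9-C6 drops to a single bond. C5-N1 is drawn triple in partner A and double in the product. The product is a five-membered ring of one sulfur, one nitrogen and three carbons. The fluorinated ring, the methyl group and the aldehyde group all stay on that ring as substituents.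

The forecaster reasoned that the more nucleophilic sulfur terminus should attack the more electron-poor carbon C6. It expected S3-C6 to be somewhat more advanced than C5-C9 relative to its final length. The forecaster assumed that bonds to sulfur would be intrinsically long, so S3-C6 should still stand at the greater distance of the two at the saddle point. It expected the partners to interact strongly because the dipole should be high-lying and the alkene activated, and it inferred a barrier height from that interaction. The forecaster concluded that such a barrier, a strongly exothermic ring closure and two bonds still far from their final values would place the transition state early.

The calculation's account begins with the shape of the path. The path runs in one stage. What does the saddle point look like? The optimised structure has C5-C9 measuring 2.33 Å at the transition state. The forecast of 2.30 Å for C5-C9 is 0.03 Å shorter than the calculated value and counts as a hit. The sulfur-carbon contact shows S3-C6 measuring 2.51 Å. The forecast of 2.45 Å for S3-C6 is 0.06 Å shorter than the calculated value and counts as a hit. At the close of the path the finished ring has C5-C9 measuring 1.54 Å at the product end of the path and S3-C6 measuring 1.87 Å.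

Lengths alone leave open how the electrons have moved. By bond order is meant the Wiberg bond order in the IAO basis, by charge the IAO charge, at B3LYP-D3(BJ)/def2-SVP. The two forming bonds show a bond order of 0.27 for C5-C9 at the transition state and a bond order of 0.36 for S3-C6. The bonds already present in the partners show a bond order of 2.13 for C5-N1 and a bond order of 1.47 for C9-C6. C5-C9 has made 27% of its change in bond order, and S3-C6 has made 38% of its change in bond order. On average the two forming bonds stand at 33% of their change in bond order, with a synchronicity of 0.84 at the transition state. The blind forecast that the transition state would be early holds: the saddle point is early.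

Charge crosses between the partners as well: partner A has given up 0.11 e of charge at the transition state, and partner B has taken up 0.11 e of charge at the transition state. Within partner A, the sulfur terminus shows -0.10 e on S3 at the reactant end of the path and 0.09 e on S3 at the transition state. Within partner B, the methyl-bearing carbon shows -0.04 e on C6 at the reactant end of the path and -0.10 e on C6 at the transition state.

Energies come in at this point. Barriers are counted from the complex of the two partners; unless something else is named they are given in free energy (low modes after Grimme, 1 atm), in the gas phase, at ωB97M-V/def2-TZVP//B3LYP-D3(BJ)/def2-SVP. Reshaping the two molecules has its price: the electronic distortion energy of partner B at B3LYP-D3(BJ)/def2-SVP in the gas phase, 9.3 kcal/mol, is smaller than that of partner A, 16.3 kcal/mol. Against that price stands an electronic interaction energy of -22.8 kcal/mol between the two distorted partners at the transition state at B3LYP-D3(BJ)/def2-SVP in the gas phase. The whole step closes with a -33.0 kcal/mol reaction energy in free energy (low modes after Grimme, 1 atm) between the minima at the two ends of the path at ωB97M-V/def2-TZVP//B3LYP-D3(BJ)/def2-SVP in the gas phase. The height of the climb remains. With the saddle point and the minima on both sides kept as optimised at B3LYP-D3(BJ)/def2-SVP, the barrier in free energy (low modes after Grimme, 1 atm) above the complex of the two partners in the gas phase comes to 14.5 kcal/mol at B3LYP-D3(BJ)/def2-SVP, 14.3 kcal/mol at B3LYP-D3(BJ)/6-31G(d), 16.2 kcal/mol at M06-2X/def2-TZVP, 12.6 kcal/mol at PBE0-D3(BJ)/def2-TZVP and 15.4 kcal/mol at ωB97M-V/def2-TZVP. The blind forecast of 13.0 kcal/mol for the barrier in free energy (low modes after Grimme, 1 atm) above the complex of the two partners at ωB97M-V/def2-TZVP//B3LYP-D3(BJ)/def2-SVP in the gas phase lies 2.4 kcal/mol under the calculated value.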